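What lay before the forecaster was the drawn structures, the bonds that change, the level, the medium and what was asked; what lay hidden was every number of the calculation. The step as drawn is this: `Clc1ccccc1[C:8]#[N+:7][O-:5].C1CC1[C:9]#[CH:1]>>Clc1ccccc1-[c:8]1[n:7][o:5][cH:1][c:9]1C1CC1`.

As drawn, from left to right, this step is a 1,3-dipolar cycloaddition of a nitrile oxide to an alkyne.

Partner A is `[O-:5][N+:7]#[C:8]c1ccccc1Cl`, which bears O5, N7 and C8, and partner B is `[CH:1]#[C:9]C1CC1`, which bears C1 and C9.

What can be read off the drawing? In partner A, C8 carries the chlorinated aryl ring and is bonded to N7, which bears O5. In partner B, C9 carries the cyclopropyl group and C1 carries the terminal hydrogen, and the two are joined by a triple bond. Two bonds form, C8-C9 and O5-C1. The product holds a five-membered ring, and the drawing already says which end of one partner meets which end of the other. Three questions remain open from here: how high the climb is, how long the forming bonds are at the transition state, and what that transition state looks like.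

How high should the climb be? The forecaster reasoned that an alkyne would react less readily than an alkene with a nitrile oxide, and that conjugation with the aryl ring would stabilise partner A.

What should the transition state look like? The forecaster reasoned that a strongly exothermic step would have an early transition state, and that both forming bonds would still be long there.

Which contact should be the shorter one? The forecaster mistook the carbon end of the dipole for the more nucleophilic end, which in a nitrile oxide is the oxygen, and reasoned that the carbon-carbon bond would therefore be more advanced than the carbon-oxygen bond. It concluded that the carbon-oxygen distance would be somewhat longer.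

Now the calculation takes over. What follows is electronic energy at ωB97M-V/def2-TZVP on geometries from B3LYP-D3(BJ)/def2-SVP in the gas phase, with each barrier counted from the complex of the two partners, wherever nothing else is named. The form of the path comes with it: the path runs in one stage. The whole step comes with a reaction energy of -76.7 kcal/mol at ωB97M-V/def2-TZVP//B3LYP-D3(BJ)/def2-SVP in the gas phase, in electronic energy, between the minima at the two ends of the path.

On the way there, the two partners have to cross a barrier of 20.8 kcal/mol at ωB97M-V/def2-TZVP//B3LYP-D3(BJ)/def2-SVP in the gas phase, in electronic energy, above the complex of the two partners. The blind forecast of 15.5 kcal/mol for the barrier in electronic energy above the complex of the two partners at ωB97M-V/def2-TZVP//B3LYP-D3(BJ)/def2-SVP in the gas phase came out 5.3 kcal/mol too low.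

Which pair of frontier orbitals stands closer across the two partners? Partner A has the HOMO of partner A at -6.6 eV at B3LYP-D3(BJ)/def2-SVP and the LUMO of partner A at -1.8 eV at B3LYP-D3(BJ)/def2-SVP. Partner B has the HOMO of partner B at -6.8 eV at B3LYP-D3(BJ)/def2-SVP and the LUMO of partner B at 0.9 eV at B3LYP-D3(BJ)/def2-SVP. The gap from the HOMO of partner A to the LUMO of partner B at B3LYP-D3(BJ)/def2-SVP, 7.5 eV, is larger than the gap from the HOMO of partner B to the LUMO of partner A at B3LYP-D3(BJ)/def2-SVP, 5.1 eV.

How far apart do the reacting atoms stand at the saddle point? The optimised structure has C8-C9 measuring 2.23 Å at the transition state. The forecast of 2.22 Å for C8-C9 came out 0.01 Å too short, which counts as a hit.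

For the carbon-oxygen contact the same structure has O5-C1 measuring 2.26 Å. The forecast of 2.42 Å for O5-C1 came out 0.16 Å too long. The finished ring has C8-C9 measuring 1.44 Å at the product end of the path and O5-C1 measuring 1.34 Å.

One more measure is needed to settle the last question. By bond order is meant the Wiberg bond order in the IAO basis, by charge the IAO charge, at B3LYP-D3(BJ)/def2-SVP. The two new contacts stand at C8-C9 with a bond order of 0.26 at the transition state and O5-C1 with a bond order of 0.23. The bonds inside the partners carry N7-O5 with a bond order of 1.41, C8-N7 with a bond order of 2.08 and C9-C1 with a bond order of 2.56. C8-C9 stands at 22% of its change in bond order, and O5-C1 stands at 20% of its change in bond order. The two forming bonds have made 21% of their change in bond order on average. C8-C9 and O5-C1 are about equally far along at the transition state. On the look of the saddle point as a whole, the blind forecast that the transition state would be early holds: this is an early transition state.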